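`CC(C)CC[C@@:8]1(F)[N:3]=[N:7]1`

A: The bonds to watch are C8-N3 and C8-N7 in this step: `CC(C)CC[C@@:8]1(F)[N:3]=[N:7]1>>CC(C)CC[C:8]F.[N:3]#[N:7]`. Both break, and no bond forms. The drawing has N3-N7 as a double bond on the left and as a triple bond in the free molecule on the right. On the right, C8 keeps just the fluorine and the branched chain.

B: The reactant holds a ring of three atoms. What do we call the change?

A: As drawn, from left to right, this step is a loss of dinitrogen from a diazirine to a carbene.

B: Then two questions are open. How high is the saddle point between these two ends? And when somebody says "the barrier", which of several numbers is meant?

A: We fix the convention before any number. Read every energy as electronic energy at ωB97M-V/def2-TZVP on geometries from B3LYP-D3(BJ)/def2-SVP in the gas phase unless the sentence names something else, and every barrier as measured from the reactant at its lowest located minimum.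

B: Agreed. What is the figure on that footing?

A: For this step the calculation finds a barrier above the reactant at its lowest located minimum, in electronic energy at ωB97M-V/def2-TZVP//B3LYP-D3(BJ)/def2-SVP in the gas phase that comes to 37.2 kcal/mol.

B: That is the bare electronic energy. Zero-point energy is the vibrational energy that a molecule keeps even in its lowest vibrational state. Where does the barrier stand once that term is included?

A: With that term the step shows a barrier above the reactant at its lowest located minimum, in electronic energy with zero-point energy at ωB97M-V/def2-TZVP//B3LYP-D3(BJ)/def2-SVP in the gas phase that comes to 34.8 kcal/mol. For the shift itself, going from electronic energy to electronic energy with zero-point energy at B3LYP-D3(BJ)/def2-SVP in the gas phase lowers the barrier, counted from the reactant at its lowest located minimum, by 2.4 kcal/mol.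

B: And the next term?

A: Enthalpy puts the step at a barrier above the reactant at its lowest located minimum, in enthalpy at ωB97M-V/def2-TZVP//B3LYP-D3(BJ)/def2-SVP in the gas phase that comes to 35.1 kcal/mol.

B: And free energy, with plain harmonic modes?

A: There the step has a barrier above the reactant at its lowest located minimum, in free energy (harmonic, 1 atm) at ωB97M-V/def2-TZVP//B3LYP-D3(BJ)/def2-SVP in the gas phase that comes to 34.4 kcal/mol. Moving to the molar standard state, it has a barrier above the reactant at its lowest located minimum, in free energy (harmonic, 1 M) at ωB97M-V/def2-TZVP//B3LYP-D3(BJ)/def2-SVP in the gas phase that comes to 34.4 kcal/mol.

B: Now the low modes.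

A: Treated after Grimme, they give a barrier above the reactant at its lowest located minimum, in free energy (low modes after Grimme, 1 atm) at ωB97M-V/def2-TZVP//B3LYP-D3(BJ)/def2-SVP in the gas phase that comes to 34.3 kcal/mol.

B: And with the molar standard state as well?

A: That setting gives a barrier above the reactant at its lowest located minimum, in free energy (low modes after Grimme, 1 M) at ωB97M-V/def2-TZVP//B3LYP-D3(BJ)/def2-SVP in the gas phase that comes to 34.3 kcal/mol.

B: From where does the count start? So far we have stayed with the zero we fixed at the outset.

A: The end of the path itself is a second starting point. Read from there, the step has a barrier above the minimum at the reactant end of the path, in electronic energy at ωB97M-V/def2-TZVP//B3LYP-D3(BJ)/def2-SVP in the gas phase that comes to 36.8 kcal/mol.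

B: Where does the step lead, then?

A: The step has a reaction energy between the minima at the two ends of the path, in electronic energy at ωB97M-V/def2-TZVP//B3LYP-D3(BJ)/def2-SVP in the gas phase that comes to 6.7 kcal/mol. The step also shows a reaction energy between the minima at the two ends of the path, in electronic energy at B3LYP-D3(BJ)/def2-SVP in the gas phase that comes to 11.9 kcal/mol.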